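Two bonds have to be made in `CC(=O)[CH:9]=[N+:6]=[N-:4].c1ccc(CC[C:3]#[CH:8])cc1>>CC(=O)[C@@H:9]1[N:6]=[N:4][CH:8]=[C:3]1CCc1ccccc1`: C9-C3 and N4-C8. The drawing shows no bond that breaks outright. In the diazo compound `CC(=O)[CH:9]=[N+:6]=[N-:4]`, C9 carries the acetyl group and one hydrogen. It is joined by a double bond to N6, which is joined in turn to N4, the terminal atom of the chain. N6 bears the formal positive charge and N4 the formal negative charge. In the alkyne `c1ccc(CC[C:3]#[CH:8])cc1`, the triple bond C3-C8 ends in C8, which bears one hydrogen, and C3 carries a chain of two methylene groups ending in a phenyl ring.

C9, N6 and N4 form a chain of three atoms, and its two ends, C9 and N4, take up the two alkyne carbons, C3 and C8. The product `CC(=O)[C@@H:9]1[N:6]=[N:4][CH:8]=[C:3]1CCc1ccccc1` holds a ring of five atoms, running C9, N6, N4, C8, C3 and back to C9. C9-N6 drops to a single bond. C3-C8 is a triple bond on the left of the arrow and a double bond on the right. The new ring holds a double bond between N6 and N4 and a double bond between C3 and C8, with C9 as its one saturated ring atom. The acetyl group stays on C9 and the chain stays on C3.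

The step drawn here, read from left to right, is a 1,3-dipolar cycloaddition of a diazo compound to an alkyne.

The drawing says nothing about the path between the two sides of the arrow, and the questions now go along it from the reactant end to the product end. Bond orders are Wiberg bond orders in the IAO basis. Where on the path does the transition state lie? The transition state lies at 34% of the stretch of the path in which the bonds change. The setting, unless another is named: electronic energy, B3LYP-D3(BJ)/def2-SVP, the gas phase, with a barrier measured from the complex of the two partners. The bonds to watch there are C9-C3 and N4-C8: the point at 34% of the stretch of the path in which the bonds change has an electronic energy at B3LYP-D3(BJ)/def2-SVP in the gas phase of 21.5 kcal/mol above the complex of the two partners, with 2.28 Å for C9-C3 (bond order 0.29), 2.18 Å for N4-C8 (0.33).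

How high is the climb to this point? The calculation arrives at a 21.5 kcal/mol barrier in electronic energy above the complex of the two partners at B3LYP-D3(BJ)/def2-SVP in the gas phase. Beside it stands a 24.3 kcal/mol barrier in electronic energy above the complex of the two partners at ωB97M-V/def2-TZVP//B3LYP-D3(BJ)/def2-SVP in the gas phase.

How far have C9-C3 and N4-C8 come at that point? The two forming bonds have made 29% of their change in bond order at the transition state, on average: by that measure (under 40% early, over 60% late) it is early; where it lies on the way, in per cent of the stretch, is another measure. Which of the two has come further? C9-C3 and N4-C8 are about equally far along at the transition state.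

Do C9-C3 and N4-C8 change one after the other, or together? Along the path C9-C3 and N4-C8 change together. C9-C3 reaches half of its change at 50% of the stretch of the path in which the bonds change, and N4-C8 reaches half of its change at 52% of that stretch. The path has a single stage.

C9-C3 and N4-C8 are the bonds to read again: the point at 75% of the stretch of the path in which the bonds change has an electronic energy at B3LYP-D3(BJ)/def2-SVP in the gas phase of 6.4 kcal/mol below the complex of the two partners, with 1.80 Å for C9-C3 (bond order 0.81), 1.78 Å for N4-C8 (0.83). The point at 75% of that stretch is not the path's end: its energy stands 33.2 kcal/mol above the minimum at the product end of the path. The step has a reaction energy that comes to -39.6 kcal/mol in electronic energy between the minima at the two ends of the path at B3LYP-D3(BJ)/def2-SVP in the gas phase.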